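A: Here is the step as drawn: `C[C:1]1=[CH:7][S:3][C@@H:4]1Cc1ccccc1>>C/[C:1]([CH:7]=[S:3])=[CH:4]\Cc1ccccc1`. One bond has to break, S3-C4, and no bond has to form. The reactant holds a four-membered ring, and that break opens it.

B: And the other bonds of the ring?

A: S3-C7 rises to a double bond. C1-C4 rises to a double bond. C7-C1 drops to a single bond. The methyl group stays on C1 and the benzyl group stays on C4.

The step drawn here, read from left to right, is a four-electron ring opening of a 2H-thiete.

B: Then two questions. How high is the saddle point between these two structures, and from where is that height counted? And where does the step end in energy, measured against the closed ring?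

A: First the convention: unless something else is named, an energy here is an electronic energy at ωB97M-V/def2-TZVP on geometries from B3LYP-D3(BJ)/def2-SVP in the gas phase and a barrier is counted from the reactant at its lowest located minimum. On those terms the saddle point stands at a 27.7 kcal/mol barrier above the reactant at its lowest located minimum, in electronic energy at ωB97M-V/def2-TZVP//B3LYP-D3(BJ)/def2-SVP in the gas phase.

B: That is the bare electronic energy. What comes next?

A: Zero-point energy, the vibrational energy that a molecule keeps even in its lowest vibrational state. With that term the climb comes out as a 26.5 kcal/mol barrier above the reactant at its lowest located minimum, in electronic energy with zero-point energy at ωB97M-V/def2-TZVP//B3LYP-D3(BJ)/def2-SVP in the gas phase.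

B: And enthalpy?

A: The saddle point then lies at a 26.4 kcal/mol barrier above the reactant at its lowest located minimum, in enthalpy at ωB97M-V/def2-TZVP//B3LYP-D3(BJ)/def2-SVP in the gas phase.

B: Free energy?

A: The harmonic treatment places it at a 26.7 kcal/mol barrier above the reactant at its lowest located minimum, in free energy (harmonic, 1 atm) at ωB97M-V/def2-TZVP//B3LYP-D3(BJ)/def2-SVP in the gas phase. The low modes after Grimme give a 26.6 kcal/mol barrier above the reactant at its lowest located minimum, in free energy (low modes after Grimme, 1 atm) at ωB97M-V/def2-TZVP//B3LYP-D3(BJ)/def2-SVP in the gas phase.

B: Now the standard state.

A: For the harmonic treatment the entry is a 26.7 kcal/mol barrier above the reactant at its lowest located minimum, in free energy (harmonic, 1 M) at ωB97M-V/def2-TZVP//B3LYP-D3(BJ)/def2-SVP in the gas phase. With the low modes after Grimme it is a 26.6 kcal/mol barrier above the reactant at its lowest located minimum, in free energy (low modes after Grimme, 1 M) at ωB97M-V/def2-TZVP//B3LYP-D3(BJ)/def2-SVP in the gas phase.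

B: How do these terms act at the level of the geometries?

A: At B3LYP-D3(BJ)/def2-SVP in the gas phase, electronic energy with zero-point energy in place of electronic energy lowers the barrier, counted from the reactant at its lowest located minimum, by 1.2 kcal/mol.

B: And enthalpy there?

A: At B3LYP-D3(BJ)/def2-SVP in the gas phase, enthalpy in place of electronic energy lowers the barrier, counted from the reactant at its lowest located minimum, by 1.3 kcal/mol.

B: Free energy there?

A: At B3LYP-D3(BJ)/def2-SVP in the gas phase, free energy (harmonic, 1 atm) in place of electronic energy moves the barrier, counted from the reactant at its lowest located minimum, by 1.0 kcal/mol: the two values count as about the same. For the low modes, at B3LYP-D3(BJ)/def2-SVP in the gas phase, free energy (low modes after Grimme, 1 atm) in place of electronic energy lowers the barrier, counted from the reactant at its lowest located minimum, by 1.1 kcal/mol.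

B: Those barriers all start from the reactant at its lowest located minimum. The path has a minimum of its own at the reactant end. What does a count from there give?

A: From that starting point the saddle point stands at a 26.7 kcal/mol barrier above the minimum at the reactant end of the path, in electronic energy at ωB97M-V/def2-TZVP//B3LYP-D3(BJ)/def2-SVP in the gas phase.

B: Last question: where does the opened molecule land?

A: The step ends with a reaction energy that comes to 1.1 kcal/mol between the minima at the two ends of the path, in electronic energy at ωB97M-V/def2-TZVP//B3LYP-D3(BJ)/def2-SVP in the gas phase.

B: The calculation also has a reaction energy that comes to -3.5 kcal/mol between the minima at the two ends of the path, in electronic energy at B3LYP-D3(BJ)/def2-SVP in the gas phase.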